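Bonds to make, read off `C[CH:5]=[N+:2]=[N-:6].Clc1ccc(C[C:1]#[CH:3])cc1>>C[C@@H:5]1[N:2]=[N:6][CH:3]=[C:1]1Cc1ccc(Cl)cc1`: C5-C1 and N6-C3, and no bond is lost outright.

The step drawn here, read from left to right, is a 1,3-dipolar cycloaddition of a diazo compound to an alkyne.

The diazo compound is `C[CH:5]=[N+:2]=[N-:6]`. Its chain runs from carbon C5 through N2, which has the formal plus charge, to N6 at the end, which has the formal minus charge. C5 carries a methyl group and one hydrogen, and it is double-bonded to N2. The other molecule is `[CH:3]#[C:1]Cc1ccc(Cl)cc1`, a terminal alkyne with the triple bond C1-C3. C3 carries a hydrogen. C1 carries a methylene group, which leads to a benzene ring with a chlorine para to that methylene.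

The product side is one molecule, `C[C@@H:5]1[N:2]=[N:6][CH:3]=[C:1]1Cc1ccc(Cl)cc1`, with a ring of five atoms. Orientation as drawn: C5 bonds to C1, the alkyne carbon with the methylene group, and N6 bonds to C3, the alkyne carbon with the hydrogen. C5-N2 drops to a single bond. C1-C3 drops to a double bond. The formal charges on N2 and N6 are gone, and the product is drawn neutral at every atom. C5 is now a saturated ring carbon and a stereocentre, with its configuration specified in the drawing.

The two reaction energies told here are taken between the separate, relaxed molecules of the two sides, as the product side's energy less the reactant side's; a single level serves throughout, B3LYP-D3(BJ)/def2-SVP in the gas phase, for geometries and harmonic frequencies too; the class is one in which two molecules become one. In electronic energy the reaction energy is -57.0 kcal/mol, with zero-point energy -51.7 kcal/mol: this step's correction comes to +5.3 kcal/mol. Zero-point energy is what vibrations hold even at absolute zero; two molecules end as one, so free motion has turned into further vibrations, and the product side holds more zero-point energy. Over 22,029 computed steps of every class in which two molecules become one (up to 28 non-hydrogen atoms), the corrections have their median at +4.5 kcal/mol; +3.4 kcal/mol to +5.6 kcal/mol holds four in five; without a class to go by, the estimate is the electronic reaction energy plus 4.5 kcal/mol, give or take 1.1 kcal/mol. That count is mostly of cycloadditions, though, and a whole class of any kind can lie outside its margin. Within the class, over 479 counted steps, the correction has its median at +4.5 kcal/mol; +3.7 kcal/mol to +5.4 kcal/mol holds four of five; the step told here stands inside that range. To estimate the reaction energy with zero-point energy of a further step of this class, add 4.5 kcal/mol to its electronic reaction energy and allow 0.9 kcal/mol, that range's farthest reach from its median; the two margins come from how far the corrections scatter; the error of the level itself is in neither. For this step the count of molecules alone leads to -52.5 kcal/mol, the calculation to -51.7 kcal/mol: a gap of 0.8 kcal/mol, inside the count's margin of 1.1 kcal/mol. By the class's median, -57.0 kcal/mol plus 4.5 kcal/mol, the estimate for this step is -52.5 kcal/mol: a gap of 0.8 kcal/mol to the computed -51.7 kcal/mol, inside the class's margin of 0.9 kcal/mol; on this step neither rule is the closer.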